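`Br[C:8]([CH:3]=[CH2:1])=[CH2:2].C/[N:5]=[CH:9]/c1ccncc1`

What does exchanging the bromine on C8 of the diene for fluorine do to the barrier and the transition state of this ring closure with the imine?

The bromo member is drawn as `Br[C:8]([CH:3]=[CH2:1])=[CH2:2].C/[N:5]=[CH:9]/c1ccncc1>>C[N:5]1[CH2:1][CH:3]=[C:8](Br)[CH2:2][C@H:9]1c1ccncc1`. The fluoro member starts from `[CH2:1]=[CH:3][C:8](=[CH2:2])F` and the same imine, `C/[N:5]=[CH:9]/c1ccncc1`. The halogen stands on C8, which forms no new bond itself and is joined to C2, a carbon that does. C9 carries the pyridyl ring and N5 the methyl group. Two bonds form, C2-C9 and C1-N5, and a six-membered ring closes. C9-N5, C2-C8 and C3-C1 each drop to a single bond, and C8-C3 rises to a double bond.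

The forecaster reasoned that the step would depend on how much electron density the diene could push toward C9. It reasoned that fluorine on C8 would pull density strongly through the sigma bonds and leave a weaker diene. It expected bromine to withdraw far less and to soften the diene with its polarizable electron cloud. The forecaster expected the bromo diene to reach its transition state somewhat more easily, and it reasoned that a halogen on a carbon forming no new bond would open a gap of limited size.

Unless the sentence names something else, read every energy as electronic energy at ωB97M-V/def2-TZVP on geometries from B3LYP-D3(BJ)/def2-SVP in the gas phase and every barrier as measured from the separated molecules. The blind forecast that the bromo member would have the lower barrier holds: the barrier in electronic energy above the separated molecules at ωB97M-V/def2-TZVP//B3LYP-D3(BJ)/def2-SVP in the gas phase for the bromo member, 20.5 kcal/mol, is lower than that for the fluoro member, 21.7 kcal/mol. On the size of that gap, the blind forecast of 1.5 kcal/mol for the gap by which the bromo member would lie below the other, both barriers taken in electronic energy above the separated molecules at ωB97M-V/def2-TZVP//B3LYP-D3(BJ)/def2-SVP in the gas phase, came out 0.3 kcal/mol too large, which counts as a hit. Put as a step from one member to the other, the barrier in electronic energy above the separated molecules at ωB97M-V/def2-TZVP//B3LYP-D3(BJ)/def2-SVP in the gas phase of the fluoro member lies 1.2 kcal/mol above that of the bromo member.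

Now the transition state. By bond order is meant the Wiberg bond order in the IAO basis, at B3LYP-D3(BJ)/def2-SVP. The halogen's neighbour is C2, and the bond to ask about next is C2-C9. C2-C9 at the transition state of the bromo member, 2.67 Å, is shorter than that bond at the transition state of the fluoro member, 2.72 Å. The second forming bond is C1-N5, at the other end of the diene. The bromo member has lengths of 2.67 Å for C2-C9 and 1.86 Å for C1-N5 at the transition state of the bromo member. The fluoro member has lengths of 2.72 Å for C2-C9 and 1.83 Å for C1-N5 at the transition state of the fluoro member. The two members are about the same in the C1-N5 distance, the mean share of their change in bond order that the two forming bonds have made and the synchronicity, all at the transition state.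

Within each member the two forming bonds can be set side by side. At the transition state of the bromo member, C2-C9 is less advanced than C1-N5, and at the transition state of the fluoro member, C1-N5 is further along than C2-C9. As for the place of the saddle point on the path, the transition state is early in both members.

The step ends in `CN1CC=C(Br)C[C@H]1c1ccncc1` and `CN1CC=C(F)C[C@@H]1c1ccncc1`. The reaction energy in electronic energy between the separate, relaxed molecules of the two sides at ωB97M-V/def2-TZVP//B3LYP-D3(BJ)/def2-SVP in the gas phase for the fluoro member, -31.6 kcal/mol, is higher than that for the bromo member, -33.2 kcal/mol. A second pair of barriers closes the answer: the barrier in electronic energy above the separated molecules at B3LYP-D3(BJ)/def2-SVP in the gas phase for the fluoro member, 14.9 kcal/mol, is higher than that for the bromo member, 13.7 kcal/mol.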